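`O=[N+]([O-])c1cccc([C@:7]2(C(F)(F)F)[CH2:2][C:5](=O)[O:3]2)c1`

Bonds to track: C2-C7, O3-C5, C2-C5 and C7-O3, all in this step: `O=[N+]([O-])c1cccc([C@:7]2(C(F)(F)F)[CH2:2][C:5](=O)[O:3]2)c1>>O=[C:5]=[CH2:2].O=[N+]([O-])c1cccc([C:7](C(F)(F)F)=[O:3])c1`. As drawn, from left to right, this step is a [2+2] cycloreversion of a beta-lactone to a ketene and a carbonyl compound. The left side is one molecule, and its core is a four-membered ring of one oxygen and three carbons. Going round that ring, C7 is bonded to C2, C2 to C5, C5 to O3, and O3 back to C7. C5 is the lactone carbonyl carbon, with an oxygen outside the ring drawn double to it, and O3 is the ring oxygen. C2 is a methylene carbon. C7 is the stereocentre, and the drawing specifies its configuration; it carries a trifluoromethyl group and a phenyl ring with a nitro group meta to the point of attachment. The right side is two separate molecules. C2-C7 breaks and O3-C5 breaks, so the ring is cut at two opposite edges. The four labelled atoms split two and two: C2 and C5 in one product, C7 and O3 in the other. In the ketene, C2-C5 rises to a double bond, and C5 ends up with two double bonds, one to the methylene carbon C2 and one to its carbonyl oxygen. The other product is an aryl trifluoromethyl ketone: C7-O3 rises to a double bond, O3 is now the carbonyl oxygen, and C7 is a stereocentre no longer. In this class one molecule becomes two; both reaction energies are taken between the separate, relaxed molecules of the two sides, the reactant side's energy being taken off the product side's; energies, geometries and harmonic frequencies alike come from B3LYP-D3(BJ)/def2-SVP, gas phase. This step's reaction energy: 31.5 kcal/mol in electronic energy, 26.8 kcal/mol with zero-point energy; the correction is -4.7 kcal/mol. Every vibration keeps some energy even at absolute zero, its zero-point energy; two molecules made from one have fewer vibrations together than the one had. Class aside, over 8,144 computed steps in which one molecule becomes two, none larger than 24 non-hydrogen atoms, the middle one of the corrections is -3.8 kcal/mol; four in five stay between -5.0 kcal/mol and -2.4 kcal/mol; where no class is known, take 3.8 kcal/mol off the electronic reaction energy and keep a margin of 1.4 kcal/mol. Counting this class alone, 167 steps give a median correction of -5.1 kcal/mol, four in five between -5.8 kcal/mol and -4.6 kcal/mol; this step's own correction lies inside that range. The reaction energy with zero-point energy of a further step of this class is estimated by its electronic reaction energy less 5.1 kcal/mol, the margin being 0.7 kcal/mol, as far as that range reaches from the median; what the margin covers is the correction's spread, not the error of a reaction energy. For this step the coarser estimate is 27.7 kcal/mol, the computed value 26.8 kcal/mol: 0.9 kcal/mol away, inside the coarser rule's margin of 1.4 kcal/mol. By the class's rule the estimate is 31.5 kcal/mol less 5.1 kcal/mol, or 26.4 kcal/mol: a gap of 0.4 kcal/mol to the computed 26.8 kcal/mol, inside that rule's margin of 0.7 kcal/mol; the nearer estimate is the class's.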